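`CCCCN1CCC(CCC(=O)c2c[c:3]([Br:1])c(N)c3c2OCCO3)CC1.[Cu:6]<-1([N:5]2CCCC2=[O:2])<-[NH:4](C)CC[NH]1C`

My organic partner is an aryl bromide. Br1 is bound to ring carbon C3 of a benzene ring. An amino group sits on the neighbouring ring carbon, and a dioxane ring is fused to the same benzene ring. Elsewhere on that ring a ketone carries a chain that ends in a butylpiperidine. I see the ketone and the butylpiperidine as passengers here, and I keep my eye on C3 and Br1. I write the whole step down. `CCCCN1CCC(CCC(=O)c2c[c:3]([Br:1])c(N)c3c2OCCO3)CC1.[Cu:6]<-1([N:5]2CCCC2=[O:2])<-[NH:4](C)CC[NH]1C>>[Cu:6]<-1([N:5]2C(CCC2)=[O:2])([c:3]2cc(c3c(c2N)OCCO3)C(=O)CCC2CCN(CCCC)CC2)([Br:1])<-[NH](C)CC[NH:4]1C`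

The step is an oxidative addition of an aryl halide to a neutral copper complex. I turn to the metal and read what it holds. The ligands of Cu6 at the start include dimethylethylenediamine and a deprotonated pyrrolidinone. The energies and geometries were obtained with the neural network potential OrbMol v2. On the left of the drawing Cu6 holds N5 of the ring amide and the two nitrogens of the diamine. O2 is the carbonyl oxygen next to N5, and H4 sits on one diamine nitrogen. I mark those two atoms for later. The two molecules form one complex at the start. This is one step of the cycle, from a complex taken as already formed. The aryl halide is not yet bound to Cu6 at the start, and its approach is part of the climb. By the drawing, Cu6-C3 and Cu6-Br1 form, and C3-Br1 breaks.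

The drawing leaves me several questions. Which spin state do I work with? The complex was taken as a singlet throughout. How far has Br1 travelled from C3 along the way? C3-Br1 is 1.90 Å in the reactant form, 2.25 Å at the saddle point and 2.70 Å in the product form. How firmly has the metal taken the carbon by the top? At the transition state Cu6-C3 is 2.02 Å, in the product form 1.92 Å. And the halogen? At the transition state Cu6-Br1 is 2.37 Å, in the product form 2.31 Å. What angle do the two new partners make at the metal? The angle C3-Cu6-Br1 is 61° at the saddle and 79° in the product form. Does N5 keep its place on Cu6? Cu6-N5 is 2.01 Å in the transition state and 1.99 Å in the product form. Where does N5 stand relative to C3? The angle N5-Cu6-C3 is 154° in the transition state and 163° in the product form. What happens between the two atoms I marked? At the transition state the contact H4···O2 stands at 1.7 Å; it is 2.3 Å in the reactant form and 1.6 Å in the product form.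

Now I want the energies. OrbMol v2 imitates ωB97M-V/def2-TZVPD, and a small network taught at that level on similar steps corrected its electronic energies. The electronic energies hold no zero-point energy. Barriers count from the starting form, as gas-phase electronic energy, except where stated. The step climbs a 19.3 kcal/mol barrier in electronic energy. The start is one located arrangement of the partners, in one conformer, which need not be the lowest. The step ends 16.4 kcal/mol above its start in electronic energy. From the end I read 2.9 kcal/mol in electronic energy for the reverse step. One barrier of the step, forward or back, lies near the error of the method. I still want the free energy picture. Thermal terms were taken from the potential without the correction. I write down a free energy barrier of 17.6 kcal/mol at 298 K and one atmosphere (low modes treated after Grimme). In free energy at 298 K, the end minus the start is 15.1 kcal/mol. At the end of this step one nitrogen of the chelating ligand is held only loosely by copper.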